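A: Read the two reactants as drawn. In `C/[N:8]=[C:6](\c1ccccn1)[O:9][c:7]1ccccc1` C6 carries a 2-pyridyl group, a double bond to N8 and a single bond to O9. N8 carries a methyl group, and O9 carries the phenyl ring through C7.

B: And the partner?

A: The partner is `CCC/[C:6](=[N:8]\C)[O:9][c:7]1ccccc1`, with the same labelled atoms and a propyl group on C6. Nothing else differs between the two.

B: What happens to these atoms?

A: The phenyl ring moves from O9 to N8, written for the 2-pyridyl case as `C/[N:8]=[C:6](\c1ccccn1)[O:9][c:7]1ccccc1>>C[N:8]([C:6](c1ccccn1)=[O:9])[c:7]1ccccc1`. C7-N8 forms and C7-O9 breaks. O9-C6 rises to a double bond and C6-N8 drops to a single bond.

B: Where does that leave the varied group?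

A: It stands on C6, a reacting atom next to both N8 and O9. C6 has no bond to C7, the atom that moves.

B: What would one expect from the structures alone?

A: The forecaster reasoned that a propyl group would leave the lone pair on N8 available for attack on C7. It reasoned that the 2-pyridyl ring would conjugate with the carbon-nitrogen double bond and would drain electron density from N8. The forecaster thought that this would make N8 a poorer nucleophile toward C7. The forecaster expected the conjugation to stabilise the reactant and to be partly sacrificed at the transition state. The forecaster concluded that the propyl member would have the lower barrier by a moderate margin. Barriers are counted from the reactant at its lowest located minimum; unless something else is named they are given in electronic energy, in the gas phase, at ωB97M-V/def2-TZVP//B3LYP-D3(BJ)/def2-SVP. On the order of the two barriers, the blind forecast that the propyl member would have the lower barrier does not hold: the barrier in electronic energy above the reactant at its lowest located minimum at ωB97M-V/def2-TZVP//B3LYP-D3(BJ)/def2-SVP in the gas phase for the propyl member, 41.1 kcal/mol, is higher than that for the 2-pyridyl member, 39.1 kcal/mol. The blind forecast of 3.0 kcal/mol for the gap by which the propyl member would lie below the other, both barriers taken in electronic energy above the reactant at its lowest located minimum at ωB97M-V/def2-TZVP//B3LYP-D3(BJ)/def2-SVP in the gas phase, came out 5.0 kcal/mol too large.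

B: And as one difference, going from member to member?

A: The barrier in electronic energy above the reactant at its lowest located minimum at ωB97M-V/def2-TZVP//B3LYP-D3(BJ)/def2-SVP in the gas phase of the 2-pyridyl member lies 2.0 kcal/mol below that of the propyl member.

B: Then the transition states. What do bond order and charge stand for here?

A: By bond order is meant the Wiberg bond order in the IAO basis, by charge the IAO charge, at B3LYP-D3(BJ)/def2-SVP.

B: N8 stands next to the varied group, and it is the atom that receives C7. Take C7-N8 there, then C7-O9 at the other neighbour of C6, then the charges on C7, O9 and N8. How do the two members compare?

A: The two members are about the same in the share of its change in bond order that C7-N8 has made, the share of its change in bond order that C7-O9 has made, the charge on C7, the charge on O9 and the charge on N8, all at the transition state.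

B: Where does the saddle point sit along the path?

A: The transition state is central in both members.

B: And where does the step end?

A: The 2-pyridyl member ends at `CN(C(=O)c1ccccn1)c1ccccc1`, the propyl member at `CCCC(=O)N(C)c1ccccc1`. For these two ends, the reaction energy in electronic energy between the separate, relaxed molecules of the two sides at ωB97M-V/def2-TZVP//B3LYP-D3(BJ)/def2-SVP in the gas phase for the propyl member, -20.6 kcal/mol, and that for the 2-pyridyl member, -20.8 kcal/mol, are about the same.

B: One last look at the two barriers, this time at the level of the geometries.

A: The barrier in electronic energy above the reactant at its lowest located minimum at B3LYP-D3(BJ)/def2-SVP in the gas phase for the propyl member, 40.9 kcal/mol, is higher than that for the 2-pyridyl member, 39.1 kcal/mol.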